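`O=C(C(F)(F)F)[C:3]#[N+:7][S-:6].C1COC([C:2]#[N:4])O1`

Two new bonds have to be made, C3-N4 and S6-C2, and the reaction as drawn shows the atoms that carry them: `O=C(C(F)(F)F)[C:3]#[N+:7][S-:6].C1COC([C:2]#[N:4])O1>>O=C(C(F)(F)F)[c:3]1[n:7][s:6][c:2](C2OCCO2)[n:4]1`.

The step drawn here, read from left to right, is a 1,3-dipolar cycloaddition of a nitrile sulfide to a cyano group.

The nitrile sulfide is a chain of three atoms, drawn with a triple bond from C3 to N7, a formal plus charge on N7 and a formal minus charge on S6. A trifluoroacetyl group sits on C3, attached through its carbonyl carbon. In the second molecule, C2 and N4 make up the cyano group, with a triple bond between them. C2 carries a dioxolane ring, attached at the ring carbon that lies between the two oxygens.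

The new bond C3-N4 joins the carbon end of the nitrile sulfide to the nitrogen of the cyano group. The new bond S6-C2 joins the sulfur end to the cyano carbon. As drawn, no atom loses a neighbour, and what goes is one bond of each triple bond: written with localised bonds, C3-N7 drops to a double bond, and N4-C2 drops to a double bond. The formal charges on N7 and S6 are gone from the product.

The product is a single molecule, a thiadiazole, whose new five-membered ring holds one sulfur, two nitrogens and two carbons. The trifluoroacetyl group stands on one of these ring carbons and the dioxolane ring on the other.

Each reaction energy is the difference between the separate, relaxed molecules of the two sides: what the product side has, less what the reactant side has; energies, geometries and harmonic frequencies alike come from B3LYP-D3(BJ)/def2-SVP, gas phase; throughout this class two molecules become one; free energies are for ideal gases at 298.15 K, each species at 1 atm. For this step the calculation gives a reaction energy of -56.6 kcal/mol in electronic energy and of -37.7 kcal/mol in free energy: its correction is +18.9 kcal/mol. Two molecules end as one, so free motion has turned into vibration: the entropy term alone comes to +16.4 kcal/mol; the rest of the correction, +2.5 kcal/mol, is zero-point energy and thermal enthalpy. Whatever the class, over 22,021 computed steps in which two molecules become one, the largest with 28 non-hydrogen atoms, the corrections centre on a median of +18.1 kcal/mol, with four in five between +16.1 kcal/mol and +19.7 kcal/mol; without a class to go by, the estimate is the electronic reaction energy plus 18.1 kcal/mol, give or take 2.0 kcal/mol. That margin comes from the classes counted, most of them cycloadditions, and does not hold for every class: many steps that join two molecules add only about 15 kcal/mol. In this class by itself 61 steps are counted: a median correction of +17.4 kcal/mol, with four in five from +16.4 kcal/mol to +18.3 kcal/mol; this step's own correction lies over that range. The reaction energy in free energy of a further step of this class is estimated by its electronic reaction energy plus 17.4 kcal/mol, the margin being 1.0 kcal/mol, that range's farthest reach from its median; neither margin says how accurate a reaction energy is at this level: each measures the spread of the correction. The coarser rule, worked on this step, gives -38.5 kcal/mol where the calculation has -37.7 kcal/mol: 0.8 kcal/mol apart, inside the coarser rule's margin of 2.0 kcal/mol. The class's rule yields -56.6 kcal/mol plus 17.4 kcal/mol, that is -39.2 kcal/mol, and leaves 1.5 kcal/mol to the computed -37.7 kcal/mol: outside the class's margin of 1.0 kcal/mol; the nearer estimate is the coarser one.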